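`C1CCC([C@:5]2([N+:7](=[O:1])[O-:3])CCC[CH2:2]2)C1`

What happens to this nitro compound, bond by bond, and how high is the climb?

Good question, and the drawing is the place to begin. C5 is a ring carbon that carries two groups: the nitro group, bonded through N7, and a cyclopentyl group. Next to C5 in the same ring stands C2, a methylene carbon that bears H2. Both rings in the reactant are five-membered. On N7 sit O1, drawn with a double bond, and O3, drawn with a single bond and the negative charge, while N7 bears the positive charge. So the nitro group and H2 sit on neighbouring ring carbons. Here is the whole reaction as drawn: `C1CCC([C@:5]2([N+:7](=[O:1])[O-:3])CCC[CH2:2]2)C1>>[O:1]=[N:7][OH:3].C1CCC([C:5]2=[CH:2]CCC2)C1`.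

Reading from left to right, H2-O3 forms, H2-C2 breaks and C5-N7 breaks. C2-C5 rises to a double bond. On the right, the former H2 sits on O3, and N7 keeps both O1 and O3, which gives `O=NO`. The ring carbons stay behind as `[CH:2]1=[C:5](C2CCCC2)CCC1`, with the cyclopentyl group still on C5. As drawn, from left to right, this step is a five-centre loss of nitrous acid from a nitroalkane.

What the drawing leaves open is the height of the path, the place of its transition state and the order of the bond changes. Two conventions come next. Here the level is B3LYP-D3(BJ)/def2-SVP in the gas phase, energies are told in electronic energy and a barrier is measured from the minimum at the reactant end of the path, save where something else is named. In the same way, by bond order is meant the Wiberg bond order in the IAO basis, by charge the IAO charge. Along the path the bonds change in one stage.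

Now to the atoms. Look at H2 between C2 and O3, and at C5 and N7: 75% of the way along the stretch of the path in which the bonds change, the electronic energy at B3LYP-D3(BJ)/def2-SVP in the gas phase lies 37.1 kcal/mol above the minimum at the reactant end of the path; H2-O3 measures 1.49 Å (bond order 0.21), H2-C2 measures 1.17 Å (0.65), C5-N7 measures 2.32 Å (0.27).

Where does the transition state lie on this stretch? 81% of the stretch of the path in which the bonds change lies before the transition state.

How high does it stand? The calculation gives a 39.5 kcal/mol barrier above the minimum at the reactant end of the path, in electronic energy at B3LYP-D3(BJ)/def2-SVP in the gas phase. Beside that stands a 42.2 kcal/mol barrier above the minimum at the reactant end of the path, in electronic energy at ωB97M-V/def2-TZVP//B3LYP-D3(BJ)/def2-SVP in the gas phase.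

How far have the bond changes come there, judged over all of them? Judged by how far the bond changes have come at the transition state, 62% on average (under 40% early, over 60% late), the transition state is late; the per cent of the stretch says where it lies on the way, which is another measure.

Do H2-C2 and H2-O3 change together, or one after the other? Along the path H2-C2 and H2-O3 change together.

And how does C5-N7 stand against each of those two at the transition state? At the transition state, H2-O3 is less advanced than C5-N7. At the transition state, C5-N7 is further along than H2-C2.

By what share of the stretch has C5-N7 made half of its change? C5-N7 has made half of its change by 56% of the stretch of the path in which the bonds change.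

Stay with H2, between C2 and O3, and with C5-N7: 100% of the way along the stretch of the path in which the bonds change, the electronic energy at B3LYP-D3(BJ)/def2-SVP in the gas phase lies 28.5 kcal/mol above the minimum at the reactant end of the path; H2-O3 measures 1.00 Å (bond order 0.74), H2-C2 measures 1.79 Å (0.09), C5-N7 measures 2.42 Å (0.04). The point at 100% of that stretch is not the path's end: its energy stands 12.4 kcal/mol above the minimum at the product end of the path. For the whole step the calculation reports a reaction energy of 16.1 kcal/mol between the minima at the two ends of the path, in electronic energy at B3LYP-D3(BJ)/def2-SVP in the gas phase.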